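Student: When this nitrile oxide meets this chloroalkene, which way round does the ring close, and how high is each barrier?

Let us begin with what the drawings show. The dipole is `Br[C:1]#[N+:3][O-:6]`. Its carbon end, C1, carries a bromine atom, N3 sits in the middle with a formal positive charge, and O6 at the other end carries the formal negative charge and has no substituent. The alkene is `C[C:7](C)=[CH:8]Cl`. One of its ends, C7, bears two methyl groups. The other end, C8, bears a hydrogen atom and a chlorine atom.

Both partners are unsymmetrical, so there are two ways to join them. On the chloro-bearing carbon at carbon path, C1-C8 forms and O6-C7 forms, which gives `C[C:7]1(C)[O:6][N:3]=[C:1](Br)[C@H:8]1Cl`. On the chloro-bearing carbon at oxygen path, C1-C7 forms and O6-C8 forms, which gives `C[C:7]1(C)[C:1](Br)=[N:3][O:6][C@@H:8]1Cl`. In both cases the reacting atoms form a ring of five atoms at the transition state, and both products are five-membered rings holding the oxygen and the nitrogen side by side. The fork is a matter of which alkene carbon meets C1.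

Before any number, here is how a forecaster who saw only the structures went about it. The forecaster reasoned that the bromine makes C1 the more demanding end of the dipole, while it thought of O6 as the slim end. It reasoned that C1 would find an easier approach to the carbon with the hydrogen atom than to the carbon with two methyl groups. The forecaster argued that the orbitals should point the same way. It pictured the alkene's filled pi orbital interacting with an empty orbital of the dipole weighted toward C1. The two methyl groups were thought to push the alkene's orbital weight toward C8, and any positive charge growing on C7 should be steadied by those methyl groups. The forecaster expected that the chloro-bearing carbon at carbon path would have the lower barrier, by a clear margin.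

A convention comes next: barriers are counted from the separated molecules; unless something else is named they are given in electronic energy, in the gas phase, at ωB97M-V/def2-TZVP//B3LYP-D3(BJ)/def2-SVP. On the question of direction, the blind forecast that the chloro-bearing carbon at carbon path would have the lower barrier holds: the barrier in electronic energy above the separated molecules at ωB97M-V/def2-TZVP//B3LYP-D3(BJ)/def2-SVP in the gas phase on the chloro-bearing carbon at carbon path, 12.0 kcal/mol, is lower than that on the chloro-bearing carbon at oxygen path, 14.2 kcal/mol. The blind forecast of 4.0 kcal/mol for the gap by which the chloro-bearing carbon at carbon path would lie below the other, both barriers taken in electronic energy above the separated molecules at ωB97M-V/def2-TZVP//B3LYP-D3(BJ)/def2-SVP in the gas phase, came out 1.8 kcal/mol too large, which counts as a hit.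

Now follow each path to its saddle point. A note on terms: by bond order is meant the Wiberg bond order in the IAO basis, at B3LYP-D3(BJ)/def2-SVP. The optimised structure of the one path shows 2.25 Å for C1-C8 and 2.42 Å for O6-C7 at the transition state of the chloro-bearing carbon at carbon path. There C1-C8 has made 26% of its change in bond order, and O6-C7 has made 20% of its change in bond order. For the rival, the geometry has 2.24 Å for C1-C7 and 2.40 Å for O6-C8 at the transition state of the chloro-bearing carbon at oxygen path. In that structure C1-C7 has made 28% of its change in bond order, and O6-C8 has made 20% of its change in bond order. As to where the saddle points lie along the way, the transition state is early in both paths.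

What about the two products? In the calculation, the reaction energy in electronic energy between the separate, relaxed molecules of the two sides at ωB97M-V/def2-TZVP//B3LYP-D3(BJ)/def2-SVP in the gas phase on the chloro-bearing carbon at carbon path, -57.6 kcal/mol, and that on the chloro-bearing carbon at oxygen path, -58.0 kcal/mol, are about the same.

You may also ask what the level used for the geometries says by itself. There, the barrier in electronic energy above the separated molecules at B3LYP-D3(BJ)/def2-SVP in the gas phase on the chloro-bearing carbon at oxygen path, 8.7 kcal/mol, is higher than that on the chloro-bearing carbon at carbon path, 7.0 kcal/mol.

That brings us to your question. Computed from the common zero, the barrier in electronic energy above the separated molecules at ωB97M-V/def2-TZVP//B3LYP-D3(BJ)/def2-SVP in the gas phase of the chloro-bearing carbon at oxygen path lies 2.2 kcal/mol above that of the chloro-bearing carbon at carbon path. By that measure, the chloro-bearing carbon at carbon path is favoured over the chloro-bearing carbon at oxygen path, of the paths computed.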